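`CC(C)(C)[C:1](=[O:5])[CH-:4][N+:2]#[C:6]c1cccc(Cl)c1`

A tert-butyl group sits on the carbonyl carbon C1, and a phenyl ring with a chlorine at its meta position sits on C6, in the step `CC(C)(C)[C:1](=[O:5])[CH-:4][N+:2]#[C:6]c1cccc(Cl)c1>>CC(C)(C)[c:1]1[o:5][c:6](-c2cccc(Cl)c2)[n:2][cH:4]1`. The step drawn here, read from left to right, is a ring closure of a C-acyl nitrile ylide to an oxazole. A short open chain links those two carbons. C1 is double-bonded to O5 and singly bonded to C4. C4 carries one hydrogen and the formal negative charge, and it is joined to N2. N2 carries the formal positive charge and is triple-bonded to C6. Read from the oxygen, the chain runs O5, C1, C4, N2, C6, and its two end atoms are O5 and C6. The two formal charges cancel across the molecule. One bond is drawn as forming: C6-O5, which joins those two ends. C1-O5 drops to a single bond. C4-C1 rises to a double bond. C6-N2 drops to a double bond. The new ring has five atoms, one oxygen, one nitrogen and three carbons, and it carries no formal charge. C6 now bears O5 and N2 beside the chlorophenyl ring, and C4 is the one ring carbon with a hydrogen. Counted from the reactant at its lowest located minimum: electronic energies, gas phase, geometries from B3LYP-D3(BJ)/def2-SVP throughout. At B3LYP-D3(BJ)/def2-SVP this step's barrier is 1.0 kcal/mol, at B3LYP-D3(BJ)/def2-TZVP 1.3 kcal/mol: a move by +0.3 kcal/mol. Of its class 53 steps are computed alike: for them that move has a median of +0.3 kcal/mol, and eight of ten lie between -0.2 kcal/mol and +0.7 kcal/mol: this step lies inside that span. In the median the class hardly moves, by +0.3 kcal/mol: what matters is the allowance; take what B3LYP-D3(BJ)/def2-SVP gives for the barrier of a next step computed alike, add the class's median, and the result estimates the B3LYP-D3(BJ)/def2-TZVP barrier within an allowance of 0.5 kcal/mol: of the steps counted, eight of ten or more bear that out. With nothing added this step's barriers at B3LYP-D3(BJ)/def2-SVP and at B3LYP-D3(BJ)/def2-TZVP lie 0.3 kcal/mol apart; the median puts the sum at 1.3 kcal/mol, a distance of 0.0 kcal/mol: within the allowance. This step does not belong to the 53 steps counted.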